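`FC(F)(F)[C:1]#[N+:4][O-:7].C[C:5](C)=[CH:8]C=O`

Look at what is drawn before you think about energies. The nitrile oxide `[O-:7][N+:4]#[C:1]C(F)(F)F` has a trifluoromethyl group on C1, and its other end is O7, joined to C1 through N4. The alkene has two methyl groups on C5 and, on C8, one hydrogen and one further group. Which group? In the formyl member, `C[C:5](C)=[CH:8]C=O`, it is the formyl group; in the chloro member, `C[C:5](C)=[CH:8]Cl`, it is a chlorine atom. Everything else is identical. C1-C8 forms and O7-C5 forms, and a ring of five atoms closes. The group you changed sits directly on an atom that gains a bond.

What should that change do? The forecaster reasoned that the trifluoromethyl group would make the nitrile oxide an electron-poor partner, one that should react faster with a more electron-rich alkene. The forecaster thought that chlorine would leave the double bond about as electron-rich as in a plain alkene, while the formyl group would pull electron density out of it. The formyl member would also lose part of its conjugation in the transition state. The forecaster judged that the remaining effects should roughly cancel. The forecaster expected the chloro member to have the lower barrier, by a clear gap.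

Energies are given in electronic energy at ωB97M-V/def2-TZVP//B3LYP-D3(BJ)/def2-SVP in the gas phase, unless something else is named, and a barrier is counted from the separated molecules. The blind forecast that the chloro member would have the lower barrier does not hold: the barrier in electronic energy above the separated molecules at ωB97M-V/def2-TZVP//B3LYP-D3(BJ)/def2-SVP in the gas phase for the formyl member, 11.1 kcal/mol, is lower than that for the chloro member, 13.2 kcal/mol. On the size of the gap, the blind forecast of 2.5 kcal/mol for the gap by which the chloro member would lie below the other, both barriers taken in electronic energy above the separated molecules at ωB97M-V/def2-TZVP//B3LYP-D3(BJ)/def2-SVP in the gas phase, came out 4.6 kcal/mol too large. How far apart do the two members stand? In the calculation, the barrier in electronic energy above the separated molecules at ωB97M-V/def2-TZVP//B3LYP-D3(BJ)/def2-SVP in the gas phase of the chloro member lies 2.1 kcal/mol above that of the formyl member.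

Now put the two transition states next to each other. Charges are IAO charges and bond orders are Wiberg bond orders in the IAO basis, at B3LYP-D3(BJ)/def2-SVP. The transition state is early in both members. You changed the group on C8. Begin at that carbon, the end of the alkene that gains the bond to C1. What charge does it carry? The charge on C8 at the transition state of the chloro member, -0.18 e, is more positive than that at the transition state of the formyl member, -0.23 e. Across the double bond lies C5, with its two methyl groups, the carbon that gains the bond to O7. What charge do you find there? The charge on C5 at the transition state of the formyl member, 0.13 e, is more positive than that at the transition state of the chloro member, 0.07 e.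

And the bonds themselves, C1-C8 and O7-C5: how far have they come? The two members are about the same in the mean share of their change in bond order that the two forming bonds have made, the charge on C1 and the charge on O7, all at the transition state. How evenly do they change? The synchronicity at the transition state of the chloro member, 0.80, is smaller than that at the transition state of the formyl member, 0.89.

Where does the step end? It ends at the closed rings `CC1(C)ON=C(C(F)(F)F)[C@@H]1C=O` and `CC1(C)ON=C(C(F)(F)F)[C@H]1Cl`. In the calculation, the reaction energy in electronic energy between the separate, relaxed molecules of the two sides at ωB97M-V/def2-TZVP//B3LYP-D3(BJ)/def2-SVP in the gas phase for the chloro member, -55.8 kcal/mol, is lower than that for the formyl member, -54.1 kcal/mol.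

Does the charge on C5 at the transition state go along with the barrier in this pair?

In this pair the lower barrier in electronic energy above the separated molecules at ωB97M-V/def2-TZVP//B3LYP-D3(BJ)/def2-SVP in the gas phase goes with the more positive charge on C5 at the transition state.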